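I start with the chain as drawn, `[CH2:2]=[CH:1][CH2:4][CH2:6][CH:9]=[CH2:5]`. Six carbons in a row. Nothing but hydrogens on any of them. C2 is a methylene end, double-bonded to C1. C5 is the other methylene end, double-bonded to C9. Between the two vinyl groups sit two saturated carbons, C4 and C6, joined by a single bond.

Now the product, `[CH2:2]([CH:1]=[CH2:4])[CH2:5][CH:9]=[CH2:6]`. Written without labels it is the same molecule, `C=CCCC=C`. Only the labels tell me that anything happened. I go through them one at a time.

C2-C5 forms. That joins the two methylene ends. C4-C6 breaks. That cuts the link in the middle of the chain. C1-C4 rises to a double bond. C6-C9 rises to a double bond. C2-C1 drops to a single bond. C9-C5 drops to a single bond. Six bonds change, among six atoms.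

I trace the loop: C2, C1, C4, C6, C9, C5, and back to C2. Every reacting atom lies on it. So the transition state is a ring of six atoms, and the calculation finds it in the chair shape.

That leaves my questions. Where on the path does the transition state lie? How long are C2-C5 and C4-C6 there? Do the bonds change in one go, or is there a pause between them? How high is the top?

I need conventions for what comes next. In this text, by bond order is meant the Wiberg bond order in the IAO basis. For the energies, what follows is electronic energy at B3LYP-D3(BJ)/def2-SVP in the gas phase wherever nothing else is named, with each barrier counted from the minimum at the reactant end of the path.

I go straight to the middle of the path and look at the two ends of the ring, the bond that is coming and the bond that is going. The calculation gives this much: 50% into the stretch of the path in which the bonds change, the electronic energy at B3LYP-D3(BJ)/def2-SVP in the gas phase stands at 32.4 kcal/mol above the minimum at the reactant end of the path; C2-C5 is 2.07 Å long (bond order 0.48), C4-C6 is 2.07 Å long (0.48).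

Is this point the top? As for the saddle point, the transition state comes at 50% of the stretch of the path in which the bonds change. Judged by how far the bond changes have come, the transition state is central.

Which of the two bonds has come further there? In the calculation, at the transition state, C4-C6 and C2-C5 are about equally far along.

And the whole course, from one end to the other? The calculation finds that along the path the bonds change in one stage.

Now the height. The path's own level gives a barrier of 32.4 kcal/mol in electronic energy above the minimum at the reactant end of the path at B3LYP-D3(BJ)/def2-SVP in the gas phase. A single-point energy on the same geometries gives a barrier of 37.7 kcal/mol in electronic energy above the minimum at the reactant end of the path at ωB97M-V/def2-TZVP//B3LYP-D3(BJ)/def2-SVP in the gas phase.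

One place is left to inspect. I move on toward the product end. There I want to see what has become of the old link in the middle of the chain, what the new link between the methylene ends looks like, and where the energy stands. Near that end of the path, 96% into the stretch of the path in which the bonds change, the electronic energy at B3LYP-D3(BJ)/def2-SVP in the gas phase stands at 11.4 kcal/mol above the minimum at the reactant end of the path; C2-C5 is 1.59 Å long (bond order 0.94), C4-C6 is 2.56 Å long (0.06).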